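`O=[C:7]=[C:1](F)F.FC(F)(F)[C:5]#[C:8]Br`

The bonds to make are C1-C8 and C7-C5, and the drawing shows where they go: `O=[C:7]=[C:1](F)F.FC(F)(F)[C:5]#[C:8]Br>>O=[C:7]1[C:1](F)(F)[C:8](Br)=[C:5]1C(F)(F)F`. C1-C7 drops to a single bond. C5-C8 goes from the triple bond of the alkyne to the double bond of the ring. The product is a four-membered carbon ring. Its ring atoms carry, as drawn, a carbonyl oxygen on C7, two fluorines on C1, bromine on C8 and the trifluoromethyl group on C5. As drawn, from left to right, this step is a [2+2] cycloaddition of a ketene with an alkyne to a cyclobutenone.

Anyone planning this reaction wants one number for it. How high is the barrier, then? Which kind of energy goes into that number, which method and which medium? And how far apart do the answers lie for one and the same saddle point?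

One convention comes first: unless the sentence names something else, read every energy as electronic energy at ωB97M-V/def2-TZVP on geometries from B3LYP-D3(BJ)/def2-SVP in the gas phase and every barrier as measured from the separated molecules. On that footing, the calculation gives the step a barrier that comes to 11.9 kcal/mol above the separated molecules, in electronic energy at ωB97M-V/def2-TZVP//B3LYP-D3(BJ)/def2-SVP in the gas phase.

Now work along the kinds of energy, starting from that bare electronic energy. With zero-point energy the step has a barrier that comes to 12.1 kcal/mol above the separated molecules, in electronic energy with zero-point energy at ωB97M-V/def2-TZVP//B3LYP-D3(BJ)/def2-SVP in the gas phase. Enthalpy is the next stop, where the calculation has a barrier that comes to 12.0 kcal/mol above the separated molecules, in enthalpy at ωB97M-V/def2-TZVP//B3LYP-D3(BJ)/def2-SVP in the gas phase. The enthalpy of activation is the difference in enthalpy between the saddle point and the separated molecules. Free energy comes after that, with a barrier that comes to 22.7 kcal/mol above the separated molecules, in free energy (harmonic, 1 atm) at ωB97M-V/def2-TZVP//B3LYP-D3(BJ)/def2-SVP in the gas phase. The same comparison exists at the level that made the geometries: going from electronic energy to free energy (harmonic, 1 atm) at B3LYP-D3(BJ)/def2-SVP in the gas phase raises the barrier, counted from the separated molecules, by 10.8 kcal/mol. The treatment of the low modes is the next choice, and it gives a barrier that comes to 24.4 kcal/mol above the separated molecules, in free energy (low modes after Grimme, 1 atm) at ωB97M-V/def2-TZVP//B3LYP-D3(BJ)/def2-SVP in the gas phase. The standard state is the last choice on this line: the harmonic route gives a barrier that comes to 20.8 kcal/mol above the separated molecules, in free energy (harmonic, 1 M) at ωB97M-V/def2-TZVP//B3LYP-D3(BJ)/def2-SVP in the gas phase, and the low-mode route gives a barrier that comes to 22.5 kcal/mol above the separated molecules, in free energy (low modes after Grimme, 1 M) at ωB97M-V/def2-TZVP//B3LYP-D3(BJ)/def2-SVP in the gas phase.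

Next, hold the structures still and change only the method. Keeping the structures of the saddle point and of the minima on both sides as B3LYP-D3(BJ)/def2-SVP gave them, the barrier in electronic energy above the separated molecules in the gas phase is 5.7 kcal/mol at B3LYP-D3(BJ)/def2-SVP, 3.8 kcal/mol at B3LYP-D3(BJ)/6-31G(d), 8.5 kcal/mol at B3LYP-D3(BJ)/def2-TZVP, 11.9 kcal/mol at M06-2X/def2-TZVP and 11.9 kcal/mol at ωB97M-V/def2-TZVP. Three moves start from the level of the geometries. With the first, going from B3LYP-D3(BJ)/def2-SVP to B3LYP-D3(BJ)/6-31G(d)//B3LYP-D3(BJ)/def2-SVP, in electronic energy in the gas phase, lowers the barrier, counted from the separated molecules, by 1.9 kcal/mol. With the second, going from B3LYP-D3(BJ)/def2-SVP to B3LYP-D3(BJ)/def2-TZVP//B3LYP-D3(BJ)/def2-SVP, in electronic energy in the gas phase, raises the barrier, counted from the separated molecules, by 2.8 kcal/mol. With the third, going from B3LYP-D3(BJ)/def2-SVP to M06-2X/def2-TZVP//B3LYP-D3(BJ)/def2-SVP, in electronic energy in the gas phase, raises the barrier, counted from the separated molecules, by 6.2 kcal/mol.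

Last comes the surrounding medium, with two solvents and two continuum models for each. For the first solvent, the barrier, counted from the separated molecules, falls by 1.3 kcal/mol on the way from the gas phase into a conductor-like polarizable continuum model of acetonitrile, at B3LYP-D3(BJ)/def2-SVP, in electronic energy, and the barrier, counted from the separated molecules, falls by 1.3 kcal/mol on the way from the gas phase into the SMD (solvation model based on density) continuum model of acetonitrile, at B3LYP-D3(BJ)/def2-SVP, in electronic energy. For the second solvent, the barrier, counted from the separated molecules, moves by 0.6 kcal/mol on the way from the gas phase into a conductor-like polarizable continuum model of toluene, at B3LYP-D3(BJ)/def2-SVP, in electronic energy: the two values count as about the same. With its other model, the barrier, counted from the separated molecules, moves by 0.7 kcal/mol on the way from the gas phase into the SMD (solvation model based on density) continuum model of toluene, at B3LYP-D3(BJ)/def2-SVP, in electronic energy: the two values count as about the same.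

Where does the step lead? The path ends with a -73.2 kcal/mol reaction energy between the minima at the two ends of the path, in electronic energy at B3LYP-D3(BJ)/def2-SVP in the gas phase. The same path has a -75.0 kcal/mol reaction energy between the minima at the two ends of the path, in electronic energy at ωB97M-V/def2-TZVP//B3LYP-D3(BJ)/def2-SVP in the gas phase.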